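On seeing `CCC(=O)C(C)=C(N)N` drawn next to `CCC(N)(N)C(C)=C=O`, the forecaster thought of an alkyl group that has to swap one carbon neighbour for another with no outside help. The labelled reaction is `C[C:4]([C:5](=O)[CH2:6]C)=[C:7](N)N>>C[C:4](=[C:5]=O)[C:7](N)(N)[CH2:6]C`. Read off the drawing, the changes are few. C6 is the methylene carbon of the ethyl group. In the reactant it is bonded to the carbonyl carbon C5; in the product it is bonded to C7, the carbon that carries the two amino groups. So C6-C5 breaks and C6-C7 forms. C7-C4 drops to a single bond, and C5-C4 rises to a double bond. The four reacting atoms C4, C5, C6 and C7 form a ring of four at the transition state.

The forecaster reasoned that a shift of this kind should be hard, because the moving carbon would have to be partly bonded to both of its partners at once. It reasoned that the two amino groups would make C7 a poor place for an incoming carbon. The forecaster also argued that the product would give up the conjugation of the reactant, so the product should lie above the reactant in energy. From such a climb the forecaster inferred that the transition state would be late. Both partial bonds were expected to be stretched, and the breaking bond was expected to be the slightly shorter of the two, because the forecaster pictured C6 leaning toward C5.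

Now the geometry of the saddle point. The calculation gives 2.24 Å for C6-C7 and 2.15 Å for C6-C5 at the transition state. For what follows on bonding, by bond order is meant the Wiberg bond order in the IAO basis, by charge the IAO charge, at B3LYP-D3(BJ)/def2-SVP on the data set's geometries. At the saddle point the calculation gives a C6-C7 bond order of 0.35 at the transition state and a C6-C5 bond order of 0.35. The two bonds of the carbon backbone come out with a C5-C4 bond order of 1.56 and a C7-C4 bond order of 1.00. On how far each of the two bonds to C6 has changed: C6-C7 has made 35% of its change in bond order, and C6-C5 has made 65% of its change in bond order. For the pair, on average the two forming and breaking bonds stand at 50% of their change in bond order. The charges put C6 with a charge of -0.42 e, between C5 with a charge of 0.36 e and C7 with a charge of 0.33 e.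

The next question is how high the saddle point stands. A word on conventions: what follows is electronic energy at B3LYP-D3/TZVP in the gas phase wherever nothing else is named, with each barrier counted from the reactant as the data set optimised it on its own. The RGD1 data set gives the energies, at B3LYP-D3/TZVP; ours, on the set's geometries, are the bond orders and charges, at B3LYP-D3(BJ)/def2-SVP; the set assigned the saddle point to this reaction with a trained classifier, and it reports no path followed from it at a DFT level. For the forward direction the calculation gives a 72.8 kcal/mol barrier in electronic energy at B3LYP-D3/TZVP in the gas phase (above the reactant as the data set optimised it on its own). Between the two sides it gives a reaction energy in electronic energy at B3LYP-D3/TZVP in the gas phase (between the molecules of the two sides, each as the data set optimised it on its own) that comes to 25.9 kcal/mol. For the way back it gives a 46.9 kcal/mol reverse barrier in electronic energy at B3LYP-D3/TZVP in the gas phase (above the product as the data set optimised it on its own).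

That leaves the verdicts, item by item. On the forming bond: the blind forecast of 2.25 Å for C6-C7 at the transition state came out 0.01 Å too long, which counts as a hit. On the breaking bond: the forecast of 2.15 Å for C6-C5 came out exactly right, which counts as a hit. On the position of the transition state: the blind forecast that the transition state would be late does not hold: this is a central transition state. On the barrier: the blind forecast of 55.0 kcal/mol for the barrier in electronic energy at B3LYP-D3/TZVP in the gas phase (above the reactant as the data set optimised it on its own) came out 17.8 kcal/mol too low.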